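The forecaster's first thought on seeing `C=C` beside `CC(C)C(C)(O)C#N` was that the cost should lie in the cyano carbon. The forecaster reasoned that handing over the hydroxyl hydrogen would be the easy part. It reasoned that the cyano carbon would have to bridge its old carbon and its new one at once, through two partial bonds that should overlap poorly while the carbonyl would be only partly made. The forecaster thought that an alkene without any substituent would offer nothing to reduce that cost, and its guessed barrier was set accordingly. On the geometry, the forecaster expected the new carbon-carbon contact to be long, since it thought carbon-carbon bond making would be the slow partner in a transfer of this kind. The forecaster expected the new carbon-hydrogen contact to be much more developed, with the hydrogen sitting roughly between oxygen and carbon. With one partial bond tight, the other open and the products expected to be the more stable side, the forecaster concluded that the transition state would be central.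

What can be read from the drawing alone, before any number? The whole change is `[CH2:8]=[CH2:5].CC(C)[C:4](C)([C:1]#N)[OH:7]>>N#[C:1][CH2:5][CH3:8].CC(C)[C:4](C)=[O:7]`. C8-H7 forms and C5-C1 forms. O7-H7 breaks and C4-C1 breaks. The carbon-oxygen bond C4-O7 rises to a double bond, and the alkene bond C5-C8 drops to a single bond. The products are `[CH3:8][CH2:5][C:1]#N` and `C[C:4](=[O:7])C(C)C`. The reacting atoms C1, C4, O7, H7, C8 and C5 form a ring of six atoms at the transition state. None of this says how high or how far, and for that one has to know where the numbers come from.

The RGD1 data set gives the saddle point and the energies: electronic energies at B3LYP-D3/TZVP in the gas phase, each side as the set optimised it, each molecule on its own. Ours, on the set's geometries, are the bond orders (Wiberg, IAO basis) and the IAO charges, at B3LYP-D3(BJ)/def2-SVP. The set assigned the saddle point to this reaction with a trained classifier, and it reports no path followed from it at a DFT level.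

Where does the hydrogen sit between its two partners? The optimised saddle point shows a C8-H7 distance of 1.33 Å at the transition state, beside an O7-H7 distance of 1.20 Å. On that carbon-hydrogen contact: the forecast of 1.40 Å for C8-H7 is 0.07 Å longer than the calculated value and counts as a hit.

And where is the cyano carbon between its two carbons? The same geometry has a C5-C1 distance of 1.86 Å and a C4-C1 distance of 1.86 Å. The forecast of 2.25 Å for C5-C1 is 0.39 Å longer than the calculated value.

Lengths of different kinds of bond are awkward to set against each other, so what has to be known next is the bond order. For the two new bonds, the bond order of C8-H7 at the transition state, 0.42, is smaller than that of C5-C1, 0.58. For the two old ones, the bond order of C4-C1 at the transition state, 0.56, is larger than that of O7-H7, 0.45. The two bonds that only change their order appear as C4-O7 with a bond order of 1.27 at the transition state and C5-C8 with a bond order of 1.32.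

How far has each bond come? For the forming pair, C8-H7 has made 44% of its change in bond order, and C5-C1 has made 55% of its change in bond order. By this measure, the forecaster's guess that C8-H7 would be much more developed than C5-C1 does not hold. For the breaking pair, O7-H7 has made 48% of its change in bond order, and C4-C1 has made 44% of its change in bond order. Of these two, at the transition state, O7-H7 and C4-C1 are about equally far along. Over the set, on average the four forming and breaking bonds stand at 48% of their change in bond order at the transition state, and the analysis assigns a synchronicity of 0.95 at the transition state. As to where the saddle point stands between the two sides: the blind forecast that the transition state would be central holds: the saddle point is central.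

Only the energies remain. What separates the two sides? The data set's energies yield a reaction energy that comes to -22.7 kcal/mol. What would the way back cost? It meets a reverse barrier of 73.1 kcal/mol above the separate products. And the forward climb, the quantity the whole argument about the bridging cyano carbon was aimed at? The calculation finds a barrier of 50.4 kcal/mol above the separate reactants. Set against this number, the blind forecast of 45.0 kcal/mol for the barrier lies 5.4 kcal/mol under the calculated value. A second calculation, at the more reliable ωB97M-V/def2-TZVP//B3LYP-D3(BJ)/def2-SVP and with each molecule at its lowest located minimum, gives this step a forward barrier of 57.6 kcal/mol.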